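How far along its path does the saddle point of this step lie, `O=C(C(F)(F)F)[C:9]([CH:2]=[C:1]=[O:4])=[O:3].C[C:5](C(F)(F)F)=[O:10]>>C[C@@:5]1(C(F)(F)F)[O:3][C:9](C(=O)C(F)(F)F)=[CH:2][C:1](=[O:4])[O:10]1`, and does it go with the other steps of its class?

The bonds to be made are O3-C5 and C1-O10. These are the two bonds that form, and no bond of the drawing is lost outright: the others change their order. On the left stand the ketene partner `O=C=CC(=O)C(=O)C(F)(F)F` and the ketone `CC(=O)C(F)(F)F`, and on the right stands the ring `C[C@]1(C(F)(F)F)OC(=O)C=C(C(=O)C(F)(F)F)O1`. As drawn, from left to right, this step is a [4+2] cycloaddition of an alpha-oxoketene with a carbonyl compound to a 1,3-dioxin-4-one.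

Take the four-atom side of the ketene partner. It runs O3, C9, C2, C1. O3 is the oxygen of a ketone carbonyl at C9, C2 is the carbon between C9 and C1 and bears one hydrogen, and C1 is the central carbon of the ketene, doubly bonded to C2 on one side and to O4 on the other. The two-atom side is the carbonyl of trifluoroacetone, with C5 as its carbon and O10 as its oxygen.

Now follow the atoms into the product. O3-C5 joins the ketone oxygen of the ketene partner to the carbonyl carbon of trifluoroacetone. C1-O10 joins the ketene carbon to the oxygen of trifluoroacetone. The product ring runs through C5, O3, C9, C2, C1 and O10, six atoms in all.

The drawn bonds inside that ring shift as well. C9-C2 rises to a double bond. O3-C9 drops to a single bond. C2-C1 drops to a single bond. C5-O10 drops to a single bond. O4 is drawn doubly bonded to C1 on both sides of the arrow, as a carbonyl oxygen on the ring.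

What do the reacting atoms carry? C5 bears a methyl group and a trifluoromethyl group and keeps both, and in the product it is a stereocentre with O3 and O10 as its two ring oxygens. C9 bears a trifluoroacetyl group, whose own carbonyl takes no part in the bonds that change. C2 bears its one hydrogen. C1 bears no group beyond O4.

At B3LYP-D3(BJ)/def2-SVP in the gas phase: electronic energies, counted from the complex of the two partners; a bond's progress is the share made of its change in Wiberg bond order between the path's two ends. This step's barrier is 7.8 kcal/mol and its reaction energy -19.6 kcal/mol. The saddle point has O3-C5 at 2.11 Å (bond order 0.20) and C1-O10 at 1.98 Å (bond order 0.27). On the mean the two forming bonds have come 24% of their way at the saddle point; the 91 steps of its class computed alike show a median of 24%, eight of ten between 21% and 31%: this step lies inside that span. Halved at the median of their reaction energies, -23.1 kcal/mol, these steps show a median of 23% at the saddle points of the more downhill half and of 27% in the other half: in this class the bonds have come less far at the saddle points of the more downhill steps; this step is of the less downhill half. Three classes computed alike, in the order of their median reaction energies, each with that median and with the median of how far the bonds have come at its saddle points: 662 steps of the kind a 1,3-dipolar cycloaddition of a nitrile sulfide to an alkene: -34.8 kcal/mol, 27%; this step's own class, 91 steps: -23.1 kcal/mol, 24%; 329 steps of the kind a four-electron ring opening of a 1-azetine: -6.0 kcal/mol, 47%. Eight of ten or more of the steps of this step's class keep within 7 points of its median; allow for as much on a next step of the class; less far the more downhill that next step is. At the more reliable ωB97M-V/def2-TZVP the median reaction energy for the 1,3-dipolar cycloaddition of a nitrile sulfide to an alkene would be about -45 kcal/mol in place of -34.8 kcal/mol.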